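Groups at the reacting atoms, straight off `[CH:6]#[N+:2][CH2-:9].C[C:5](C)=[CH:4]C=O>>C[C:5]1(C)[CH:6]=[N:2][CH2:9][C@@H:4]1C=O`: C5 carries two methyl groups, C4 carries one hydrogen and an aldehyde group, C6 carries one hydrogen, and C9 is a methylene end.

As drawn, from left to right, this step is a 1,3-dipolar cycloaddition of a nitrile ylide to an alkene.

The nitrile ylide `[CH:6]#[N+:2][CH2-:9]` is a three-atom chain: C6 is triple-bonded to N2, which has the formal plus charge, and C9 has the formal minus charge. The alkene `C[C:5](C)=[CH:4]C=O` is an unsaturated aldehyde with its double bond between C5 and C4. The product side is one molecule, `C[C:5]1(C)[CH:6]=[N:2][CH2:9][C@@H:4]1C=O`, a cyclic imine. Its ring has five members, one of them nitrogen. Two bonds are new: C6-C5 forms, joining the ylide's hydrogen-bearing end to the dimethyl carbon, and C9-C4 forms, joining the methylene end to the aldehyde-bearing carbon. C5-C4 drops to a single bond. The ylide's triple bond is a carbon-nitrogen double bond in the product, and the formal charges are gone. C4 is a stereocentre in the product as drawn.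

In this class two molecules become one; the level is B3LYP-D3(BJ)/def2-SVP in the gas phase, for geometries and harmonic frequencies too; both reaction energies are differences between the separate, relaxed molecules of the two sides, product side less reactant side; 298.15 K, every species an ideal gas at 1 atm. This step has an electronic reaction energy of -63.0 kcal/mol; in free energy it stands at -43.7 kcal/mol: a correction of +19.3 kcal/mol. By itself the entropy term is +14.9 kcal/mol: of two molecules' translation and rotation only one molecule's is left in the product; beside the entropy term stands +4.4 kcal/mol of zero-point energy and thermal enthalpy. Whatever the class, over 22,021 computed steps in which two molecules become one, the largest with 28 non-hydrogen atoms, the median of the corrections is +18.1 kcal/mol and four in five fall between +16.1 kcal/mol and +19.7 kcal/mol; without a class to go by, the estimate is the electronic reaction energy plus 18.1 kcal/mol, give or take 2.0 kcal/mol. That margin comes from the classes counted, most of them cycloadditions, and does not hold for every class: many steps that join two molecules add only about 15 kcal/mol. Narrowed to this class (262 counted steps) the median correction is +19.4 kcal/mol and four in five fall between +18.3 kcal/mol and +20.3 kcal/mol; this step lies inside that range. With the class known, add 19.4 kcal/mol to a further step's electronic reaction energy to get the one in free energy, with a margin of 1.1 kcal/mol, as far as that range reaches from the median; a margin here is on the correction alone, not on the reaction energy's own accuracy. The coarser rule, worked on this step, gives -44.9 kcal/mol where the calculation has -43.7 kcal/mol: 1.2 kcal/mol apart, inside the coarser rule's margin of 2.0 kcal/mol. The class's rule, worked likewise: -63.0 kcal/mol plus 19.4 kcal/mol gives -43.6 kcal/mol, 0.1 kcal/mol from the computed -43.7 kcal/mol, inside the class's margin of 1.1 kcal/mol; on this step the class's rule is the closer of the two. This step's electronic reaction energy is better taken from ωB97M-V/def2-TZVP, which on the same geometries gives -71.5 kcal/mol.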